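Notes on this one: `COc1cccc([C:4]2=[CH:2][CH2:3][CH:7]=[CH:11][CH2:1]2)c1>>COc1cccc(-[c:4]2[cH:2][cH:3][cH:7][cH:11][cH:1]2)c1.[H][H]`.

As drawn, from left to right, this step is a loss of dihydrogen from a cyclohexa-1,4-diene to an arene.

H3-H1 has to be made, and H3-C3 and C1-H1 have to be broken: one new bond and two lost ones, all three at hydrogen. The reactant is a six-membered carbon ring with two double bonds, C2-C4 and C11-C7, and two methylene carbons, C3 and C1, which stand opposite each other across the ring. C3 sits between C2 and C7, and C1 sits between C4 and C11, so all four of C3-C2, C3-C7, C4-C1 and C1-C11 are drawn as single bonds. H3 is one of the two hydrogens on C3, and H1 is one of the two on C1. C2, C7 and C11 each carry one hydrogen. C4 carries the ring's one substituent, a phenyl ring with a methoxy group meta to the point of attachment. New on the right is a benzene ring in place of the diene ring, with C3 and C1 each bearing one hydrogen, which makes the product a methoxybiphenyl, and beside it a molecule of dihydrogen built from H3 and H1.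

Barriers from the reactant at its lowest located minimum, in electronic energy, in the gas phase, on geometries optimised at B3LYP-D3(BJ)/def2-SVP.

This step's barrier reads 46.2 kcal/mol at B3LYP-D3(BJ)/def2-SVP and 46.3 kcal/mol at B3LYP-D3(BJ)/def2-TZVP, a move by +0.1 kcal/mol.

Eight of ten of the 100 steps of its class computed alike show a move between +0.2 kcal/mol and +0.6 kcal/mol, with a median of +0.4 kcal/mol: this step lies under the lower end of that span.

For a next step of this class computed alike, add the class's median to its barrier at B3LYP-D3(BJ)/def2-SVP and allow 0.2 kcal/mol either way for the barrier at B3LYP-D3(BJ)/def2-TZVP: the sum lay that near in eight of ten or more of the steps counted.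

Left as it stands, this step's 46.2 kcal/mol at B3LYP-D3(BJ)/def2-SVP lies 0.1 kcal/mol from its barrier at B3LYP-D3(BJ)/def2-TZVP; once the median is added the distance is 0.3 kcal/mol (the sum: 46.6 kcal/mol): outside the allowance; for this one step adding the median widens the miss.

This step is one of the 100 steps counted.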